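We begin at the reactant end of the path, with the two partners on the board and every bond as drawn. The step reads `C/[N+:6]([CH2-:4])=[CH:5]\C#N.COC[N:8]=[CH2:7]>>COC[N:8]1[C@H:5](C#N)[N:6](C)[CH2:4][CH2:7]1`. As drawn, from left to right, this step is a 1,3-dipolar cycloaddition of an azomethine ylide to an imine.

Let us take the left-hand partner slowly. N6 carries a methyl group and the formal positive charge. It is joined to C4, a methylene end with the formal negative charge, and to C5, which bears one hydrogen and the cyano group. In the right-hand partner, C7 is a methylene end doubly bonded to N8, and N8 carries the methoxymethyl group.

Now we read the right side of the arrow. The drawn product holds a five-membered ring. Walking round it from N8, we meet C5, N6, C4 and C7, and then we are back at N8. N6 stays joined to C4 and to C5, so all three atoms of the dipole end up in the ring, and the two atoms of the imine, C7 and N8, complete it. The cyano group stays on C5, the methyl group on N6 and the methoxymethyl group on N8. So two bonds form, C5-N8 and C4-C7, and N8-C7 and C5-N6 each drop to a single bond.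

The path we follow runs through the exo transition state. Along the path the bonds change in one stage. For the energies ahead, here the level is B3LYP-D3(BJ)/def2-SVP in the gas phase, energies are told in electronic energy and a barrier is measured from the complex of the two partners, save where something else is named. When we speak of the bonds, by bond order is meant the Wiberg bond order in the IAO basis.

Along the computed path we look at the two pairs of atoms that the new bonds join, C5 with N8 and C4 with C7: the point at 26% of the stretch of the path in which the bonds change has an electronic energy at B3LYP-D3(BJ)/def2-SVP in the gas phase of 6.1 kcal/mol above the complex of the two partners, with 2.62 Å for C5-N8 (bond order 0.11), 2.43 Å for C4-C7 (0.18).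

Where does the transition state lie? 41% of the stretch of the path in which the bonds change lies before the transition state. How high does it stand? The climb comes out as a barrier of 7.6 kcal/mol at B3LYP-D3(BJ)/def2-SVP in the gas phase, in electronic energy, above the complex of the two partners. Beside it stands a barrier of 9.2 kcal/mol at ωB97M-V/def2-TZVP//B3LYP-D3(BJ)/def2-SVP in the gas phase, in electronic energy, above the complex of the two partners. How far have the forming bonds C5-N8 and C4-C7 come at the transition state? At the transition state the two forming bonds stand, on average, at 30% of their change in bond order; under 40% counts as early and over 60% as late, so it is early; the per cent of the stretch measures something else, the place on the way.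

Then we return to the same two pairs, C5 with N8 and C4 with C7, in the calculation: the point at 74% of the stretch of the path in which the bonds change has an electronic energy at B3LYP-D3(BJ)/def2-SVP in the gas phase of 9.9 kcal/mol below the complex of the two partners, with 2.11 Å for C5-N8 (bond order 0.57), 1.62 Å for C4-C7 (0.91). The path goes on beyond the point at 74% of that stretch: the energy there is still 27.9 kcal/mol above the minimum at the product end of the path. For this step the calculation gives a reaction energy of -37.8 kcal/mol at B3LYP-D3(BJ)/def2-SVP in the gas phase, in electronic energy, between the minima at the two ends of the path. For steps of this kind the more reliable ωB97M-V/def2-TZVP puts the reaction energy about 8 kcal/mol lower than B3LYP-D3(BJ)/def2-SVP does, which would make it about -46 kcal/mol for this step.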